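Which bonds change in the step `COC(=O)[C:3]1=[CH:5][C@H:1]2C[C@@H](OC(C)=O)[C@@H:2]1[O:9][C:6]2=O>>COC(=O)[C:3]1=[CH:2][C@H](OC(C)=O)C[CH:1]=[CH:5]1.O=[C:6]=[O:9]`, and what sits at its reacting atoms? A methyl ester group stands on C3, which is bonded to C2, and an acetate group stands on the ring carbon at the other side of C2, while C1 has a methylene group as a ring neighbour. As drawn, from left to right, this step is a retro-Diels-Alder loss of carbon dioxide from the bicyclic adduct of a 2-pyrone and an alkene. The reactant is a bicyclic lactone, a six-membered carbon ring with a two-atom bridge across it. The bridge consists of O9, bonded to C2, and the carbonyl carbon C6, bonded to C1; C1 and C2 are the two bridgeheads, each a stereocentre bearing one hydrogen. The ring's one double bond, as drawn, joins C3 and C5. The product side has two molecules: the cyclohexadiene `COC(=O)[C:3]1=[CH:2][C@H](OC(C)=O)C[CH:1]=[CH:5]1` and carbon dioxide `O=[C:6]=[O:9]`. Two bonds break, C1-C6 and C2-O9, and these are the two links between the bridge and the ring. No bond forms between atoms that were apart in the reactant. In the ring, C1-C5 rises to a double bond, C3-C2 rises to a double bond, and C5-C3 drops to a single bond. In carbon dioxide, O9-C6 rises to a double bond, next to the carbonyl bond of C6. On the product side the ester group stands on an inner carbon of the diene, and C1 and C2 are its outer carbons, each an alkene carbon with one hydrogen, neither of them a stereocentre on this side. The geometries, the harmonic frequencies and the energies all come from one level, B3LYP-D3(BJ)/def2-SVP in the gas phase; the class is one in which one molecule becomes two; both reaction energies are taken between the separate, relaxed molecules of the two sides, the reactant side's energy being taken off the product side's. This step has an electronic reaction energy of -1.3 kcal/mol; with zero-point energy it stands at -5.1 kcal/mol: a correction of -3.8 kcal/mol. The correction is a change in zero-point energy, the energy that every vibration keeps even at absolute zero: two molecules made from one have fewer vibrations together than the one had. Over all 8,144 computed steps in which one molecule becomes two, whatever their class, none larger than 24 non-hydrogen atoms, the corrections centre on a median of -3.8 kcal/mol, with four in five between -5.0 kcal/mol and -2.4 kcal/mol; so a step of no known class is estimated by its electronic reaction energy less 3.8 kcal/mol, with 1.4 kcal/mol as the margin. Set apart as this class, 384 counted steps show a median correction of -3.6 kcal/mol, with -3.8 kcal/mol to -3.1 kcal/mol for four in five; this step lies at the lower end of that range. With the class known, take 3.6 kcal/mol off a further step's electronic reaction energy to get the one with zero-point energy, with a margin of 0.5 kcal/mol, that range's farthest reach from its median; the margins told here describe the correction's spread, not the reaction energy's accuracy. For this step the coarser estimate, -5.1 kcal/mol, meets the computed value to the tenth. With the class's median instead, -1.3 kcal/mol less 3.6 kcal/mol makes -4.9 kcal/mol, 0.2 kcal/mol away from the computed -5.1 kcal/mol, inside the class's margin of 0.5 kcal/mol; of the two the rule by the count of molecules lands nearer.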